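`[H]/[N:1]=[CH:9]/[C:2]1(C)C(C)(C)N=[CH:5]1`

The forecaster's first thought on seeing the structures, as we put them on the board, is of a ring growing. The forecaster pictured the step as a shift of C5 from carbon to nitrogen, done in one cyclic act. Let us draw what we can read for ourselves. The reactant is `[H]/[N:1]=[CH:9]/[C:2]1(C)C(C)(C)N=[CH:5]1`, the product `CC1(C)N=[CH:5][NH:1][CH:9]=[C:2]1C`. In the reactant C2 and C5 sit in a four-membered ring, and C2 also carries a methyl group and the carbon C9, which is doubly bonded to N1. In the product the ring has six members and N1 sits between C9 and C5. Between the two pictures N1-C5 forms and C2-C5 breaks. The bond C2-C9 rises to a double bond, and N1-C9 drops to a single bond. The reacting atoms N1, C9, C2 and C5 make a ring of four.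

Now the reasoning toward the guesses. The forecaster reasoned that cutting the small ring should help, and that C5 should be open to attack by N1. It reasoned that the joined double bonds of the product should place the product below the reactant. The forecaster argued that a shift of this kind would demand stretching of the old bond before the new one takes hold, and that the geometry would have to twist, so the barrier was expected not to be small. The breaking bond was expected to be stretched beyond a normal single bond, and the forming bond was expected to be partly made. On the position, the forecaster thought that the energy release should push the transition state toward the reactant, while the reorganisation under way should pull it back, so the guess was central.

We turn to the saddle point. The calculation gives N1-C5 at 1.94 Å and C2-C5 at 2.15 Å at the transition state. A word on definitions before we ask how much bonding is there: charges are IAO charges and bond orders are Wiberg bond orders in the IAO basis, at B3LYP-D3(BJ)/def2-SVP on the data set's geometries. At the saddle point the calculation gives an N1-C5 bond order of 0.48 at the transition state and a C2-C5 bond order of 0.44. The two flanking bonds show a C2-C9 bond order of 1.26 and an N1-C9 bond order of 1.64. On each bond's share of its change: N1-C5 has made 41% of its change in bond order, and C2-C5 has made 57% of its change in bond order. On the average: the two forming and breaking bonds have made 49% of their change in bond order on average. The calculation also gives a synchronicity of 0.84 at the transition state. The charges there come out as -0.38 e on N1 at the transition state, 0.10 e on C5 and -0.14 e on C2.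

How high does this saddle point stand? For the energies we need a convention: barriers are counted from the reactant as the data set optimised it on its own; unless something else is named they are given in electronic energy, in the gas phase, at B3LYP-D3/TZVP. The energies are the RGD1 data set's own, at B3LYP-D3/TZVP; the set assigned the saddle point to this reaction with a trained classifier and reports no path followed from it at a DFT level; bond orders and charges are ours, at B3LYP-D3(BJ)/def2-SVP on the data set's geometries. The calculation gives a barrier of 60.0 kcal/mol in electronic energy at B3LYP-D3/TZVP in the gas phase (above the reactant as the data set optimised it on its own). For the two sides it gives a reaction energy in electronic energy at B3LYP-D3/TZVP in the gas phase (between the molecules of the two sides, each as the data set optimised it on its own) that comes to -30.7 kcal/mol. For the way back it gives a 90.7 kcal/mol reverse barrier in electronic energy at B3LYP-D3/TZVP in the gas phase (above the product as the data set optimised it on its own).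

Now we go item by item. On the forming bond: the blind forecast of 2.00 Å for N1-C5 at the transition state is 0.06 Å longer than the calculated value and counts as a hit. On the breaking bond: the forecast of 2.20 Å for C2-C5 is 0.05 Å longer than the calculated value and counts as a hit. On the position of the transition state: the blind forecast that the transition state would be central holds: the transition state is central. On the barrier: the blind forecast of 35.0 kcal/mol for the barrier in electronic energy at B3LYP-D3/TZVP in the gas phase (above the reactant as the data set optimised it on its own) lies 25.0 kcal/mol under the calculated value.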